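`[RhH2+:3]<-1<-2(<-[OH]C)(<-[P:1](CC[P:2]1(C(C)C)C(C)C)(C(C)C)C(C)C)<-[CH2:4]=[CH:5]2C[C@@H](O)[C@@H]1[C@@H](O)[C@H]([C@H](O1)n1ccc(c2c1ncnc2N)=O)O`

Our organic partner is the terminal alkene C5-C4, held side-on by Rh3 at the end of a hydroxyl-bearing chain that runs to a sugar ring with a fused nitrogen base. On the board it looks like this: `[RhH2+:3]<-1<-2(<-[OH]C)(<-[P:1](CC[P:2]1(C(C)C)C(C)C)(C(C)C)C(C)C)<-[CH2:4]=[CH:5]2C[C@@H](O)[C@@H]1[C@@H](O)[C@H]([C@H](O1)n1ccc(c2c1ncnc2N)=O)O>>[RhH+:3]<-1([C@@H:5]([CH3:4])C[C@H]([C@H]2O[C@H](n3ccc(c4c(N)ncnc43)=O)[C@@H]([C@@H]2O)O)O)(<-[OH]C)<-[P:1](C(C)C)(CC[P:2]1(C(C)C)C(C)C)C(C)C`. In the starting complex Rh3 holds bis(diisopropylphosphino)ethane and methanol. We also find H3 and a further hydride on Rh3. The step is an insertion of an alkene into one rhodium-hydrogen bond of a cationic dihydride. C4-H3 forms while Rh3-H3 and Rh3-C4 turn into an agostic contact. The energies and geometries are those of OrbMol v2 (a neural network potential). The whole carries one positive charge in all, and the counterion was left out. Forms with the ligands rearranged were not computed. At the start the alkene is already lined up with the bond from Rh3 to H3.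

A blind forecast came first, made from the drawing, the type of step and a note on the start, with no number in hand. The forecaster saw a crowded metal and took that alignment to mean little reorganisation, with hydride migrating readily, especially if H3 lay opposite a strong donor, while the positive charge made the alkene a little electrophilic towards delivery at C4, and it looked for a low barrier. It sent H3 to the terminal C4 and left C5 on the metal as a secondary alkyl, whose crowding against the isopropyl groups and the sugar-bearing chain would push the barrier up slightly, with relief from the loosened metal centre partly compensating. Trading a side-on alkene bond and a metal-hydrogen bond for a carbon-hydrogen bond and a metal-carbon bond looked favourable, though the product was formally unsaturated, and a chain hydroxyl or an agostic contact from C4 might win back some stabilisation. It therefore judged the step moderately downhill. It placed the saddle point fairly early, as for an easy downhill step, yet with some stretching still needed and H3 clearly bound to the metal.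

Now we put the calculation on the board. OrbMol v2 imitates ωB97M-V/def2-TZVPD; a small network taught at that level on similar steps corrected its electronic energies. Zero-point energy is not part of the electronic energies, and a hydrogen moves in this step. Barriers start from the starting minimum, in gas-phase electronic energy. We find a 3.0 kcal/mol barrier. One initial conformer stands behind the barrier. The guess of 7.0 kcal/mol for the barrier lay 4.0 kcal/mol too high. The step ends 1.2 kcal/mol below its start, and we count a return barrier of 4.2 kcal/mol. For end minus start the guess came to -9.0 kcal/mol, 7.8 kcal/mol too low. We follow H3 first. Rh3-H3 is 1.57 Å before the step, 1.61 Å in the transition state and 1.79 Å after the step. The forecast of 1.68 Å for Rh3-H3 at the saddle turned out 0.07 Å too long. C4-H3 is 1.21 Å after the step, and no length is given for C4-H3 in the transition structure, where the method is less certain. Next we turn to the carbons. Rh3-C4 runs from 2.24 Å before the step to 2.22 Å in the transition structure and to 2.28 Å after the step. Rh3-C5 is 2.18 Å in the transition state and 2.09 Å after the step. C5-C4 passes from 1.38 Å through 1.42 Å at the saddle point to 1.49 Å. The diphosphine comes last. Rh3-P1 moves from 2.38 Å through 2.33 Å at the transition state to 2.25 Å, and Rh3-P2 is 2.32 Å at the saddle, against 2.27 Å before the step and 2.36 Å after the step. The drawing leaves it out, but at the end H3 and C4 are still held by Rh3, an agostic contact.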